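`CC(=O)/[CH:5]=[CH:9]/[CH:1]=[CH2:6].CC(=O)OC[CH:2]=[O:4]`

What sits where? I start with the drawing. An acetyl group sits on C5, one end of the diene C5, C9, C1, C6. The other end, C6, is a bare methylene. C9 and C1 are the inner carbons and carry only hydrogen. C2 is an aldehyde carbon, double-bonded to O4, and it carries the acetoxymethyl group. The step as drawn is `CC(=O)/[CH:5]=[CH:9]/[CH:1]=[CH2:6].CC(=O)OC[CH:2]=[O:4]>>CC(=O)OC[C@@H:2]1[C@H:5](C(C)=O)[CH:9]=[CH:1][CH2:6][O:4]1`.

The step drawn here, read from left to right, is a hetero-Diels-Alder reaction of a diene with a heterodienophile.

I commit to the bonds. C5-C2 forms. C6-O4 forms. C2-O4 drops to a single bond, and so do C5-C9 and C1-C6. C9-C1 rises to a double bond. The product ring has six atoms: C2, C5, C9, C1, C6 and O4.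

How hard should this be? The forecaster reasoned that a carbonyl group with no acid present should be a poor partner. The forecaster argued that its strong pi bond and the oxygen lone pairs would resist the diene. The forecaster thought the acetyl group would drain the diene and weaken the match with the aldehyde carbon. The forecaster judged that O4 closing onto C6 would run against the diene's polarization and cost extra energy, but that premise is mistaken: the acetyl group makes C6 the electrophilic end, a match for the nucleophilic O4. As for the overall balance, trading pi bonds for sigma bonds should release energy. The forecaster expected less release than in an all-carbon case. The forecaster reasoned that the acetyl group would also lose its conjugation with the diene.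

Now I need a height. I fix the convention: unless the sentence names something else, read every energy as electronic energy at ωB97M-V/def2-TZVP on geometries from B3LYP-D3(BJ)/def2-SVP in the gas phase and every barrier as measured from the separated molecules.

The calculation gives a barrier of 22.1 kcal/mol in electronic energy above the separated molecules at ωB97M-V/def2-TZVP//B3LYP-D3(BJ)/def2-SVP in the gas phase. The blind forecast of 30.0 kcal/mol for the barrier in electronic energy above the separated molecules at ωB97M-V/def2-TZVP//B3LYP-D3(BJ)/def2-SVP in the gas phase proved 7.9 kcal/mol too high.

Next I change the kind of energy and keep the zero. With vibrations at their lowest level I write a barrier of 24.7 kcal/mol in electronic energy with zero-point energy above the separated molecules at ωB97M-V/def2-TZVP//B3LYP-D3(BJ)/def2-SVP in the gas phase.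

The enthalpy of activation is the heat that must go in, at constant pressure, to bring the reactants to the saddle point. Here I note a barrier of 23.5 kcal/mol in enthalpy above the separated molecules at ωB97M-V/def2-TZVP//B3LYP-D3(BJ)/def2-SVP in the gas phase.

Free energy brings a barrier of 39.5 kcal/mol in free energy (harmonic, 1 atm) above the separated molecules at ωB97M-V/def2-TZVP//B3LYP-D3(BJ)/def2-SVP in the gas phase. Now the low modes: I take a barrier of 39.7 kcal/mol in free energy (low modes after Grimme, 1 atm) above the separated molecules at ωB97M-V/def2-TZVP//B3LYP-D3(BJ)/def2-SVP in the gas phase. The standard state is the last switch. For the harmonic treatment it leaves a barrier of 37.6 kcal/mol in free energy (harmonic, 1 M) above the separated molecules at ωB97M-V/def2-TZVP//B3LYP-D3(BJ)/def2-SVP in the gas phase. For the Grimme treatment I have a barrier of 37.8 kcal/mol in free energy (low modes after Grimme, 1 M) above the separated molecules at ωB97M-V/def2-TZVP//B3LYP-D3(BJ)/def2-SVP in the gas phase.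

Where do I count from? So far I have used the separated molecules. The two partners also form a complex at the reactant end of the path. From that complex I read a barrier of 26.3 kcal/mol in electronic energy above the complex of the two partners at ωB97M-V/def2-TZVP//B3LYP-D3(BJ)/def2-SVP in the gas phase. The same zero carries a barrier of 30.3 kcal/mol in free energy (low modes after Grimme, 1 atm) above the complex of the two partners at ωB97M-V/def2-TZVP//B3LYP-D3(BJ)/def2-SVP in the gas phase. Counted from the complex of the two partners the barrier in electronic energy at B3LYP-D3(BJ)/def2-SVP in the gas phase is 6.5 kcal/mol higher than counted from the separated molecules. The depth of the complex is no sharp number here: in a double-zeta basis close partners borrow each other's basis functions, and that lowers both the complex and the transition state by a few kcal/mol against the separated molecules.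

Where does the step lead?

The path carries a -19.0 kcal/mol reaction energy in electronic energy between the minima at the two ends of the path at ωB97M-V/def2-TZVP//B3LYP-D3(BJ)/def2-SVP in the gas phase.

The geometry method shows a -15.8 kcal/mol reaction energy in electronic energy between the minima at the two ends of the path at B3LYP-D3(BJ)/def2-SVP in the gas phase.

The step has a -26.0 kcal/mol reaction energy in electronic energy between the separate, relaxed molecules of the two sides at ωB97M-V/def2-TZVP//B3LYP-D3(BJ)/def2-SVP in the gas phase.

The blind forecast of -12.0 kcal/mol for the reaction energy in electronic energy between the separate, relaxed molecules of the two sides at ωB97M-V/def2-TZVP//B3LYP-D3(BJ)/def2-SVP in the gas phase proved 14.0 kcal/mol too high.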